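Two molecules stand on the reactant side of `COC(=O)[C:5](C#N)=[N+:9]=[N-:3].N#CC[CH:1]=[CH2:8]>>COC(=O)[C@:5]1(C#N)[N:9]=[N:3][CH2:8][C@@H:1]1CC#N`. One carries a diazo group on a carbon that also bears a methyl ester group and a cyano group; the other is a terminal alkene with a cyanomethyl group. C5-C1 forms and N3-C8 forms, and the product as drawn is a ring of five atoms.

By name, partner A is `COC(=O)[C:5](C#N)=[N+:9]=[N-:3]`, which bears N3, C5 and N9, and partner B is `[CH2:8]=[CH:1]CC#N`, which bears C1 and C8. In the calculation, where the path begins, the two partners lie side by side in one complex.

The Wiberg bond orders (IAO basis, at B3LYP-D3(BJ)/def2-SVP) of the bonds that change, each at the reactant end of the path, at the transition state and at the product end: C5-C1 0.00, 0.35, 0.94; N3-C8 0.00, 0.44, 1.00; C5-N9 1.28, 1.14, 0.93; C1-C8 1.98, 1.48, 0.99; N9-N3 2.47, 2.27, 1.98.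

C5-C1 joins the diazo carbon to the inner alkene carbon, the one that holds the cyanomethyl group. C5-C1 makes up 54% of the stretching of the two forming bonds in the transition state's imaginary mode (444i cm-1): the largest share.

The diazo group of partner A is drawn as a chain of cumulated double bonds, and in the ring its three atoms sit at corners. By the computed energies, to reach its shape at the transition state partner A needs 28.8 kcal/mol of electronic energy and partner B 10.9 kcal/mol at B3LYP-D3(BJ)/def2-SVP in the gas phase: the larger part of the distortion is partner A's. Against that cost the calculation sets an electronic interaction energy of -25.9 kcal/mol between the two distorted partners at the transition state at B3LYP-D3(BJ)/def2-SVP in the gas phase.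

The IAO charges on the labelled atoms, at B3LYP-D3(BJ)/def2-SVP, in e, again at the reactant end of the path, the transition state and the product end: C5 -0.15, -0.07, 0.01; N9 0.26, 0.10, -0.09; N3 -0.01, -0.02, -0.07; C1 -0.11, -0.12, -0.11; C8 -0.30, -0.28, -0.18.

N9 is the middle atom of the diazo group, drawn with a formal positive charge between C5 and N3. By these charges, among the labelled atoms N9 has become more negative by 0.16 e on the way to the transition state, more than any other. Most of the shift in charge on the labelled atoms comes after the transition state.

Two of the changing bonds end at N9, one to the diazo carbon and one to the terminal nitrogen. Added up over the changing bonds that end at one atom, the Wiberg orders at the reactant end of the path, at the transition state and at the product end come to: N9 (C5-N9 and N9-N3): 3.75, 3.41, 2.91, at the transition state neither lowest nor highest by as much as 0.10.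

For the closing of the ring at C5 and N3 the calculation finds a barrier of 20.4 kcal/mol in electronic energy above the separated molecules at ωB97M-V/def2-TZVP//B3LYP-D3(BJ)/def2-SVP in the gas phase.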